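Notes to self on one cycloaddition, `O=[N+]([O-])c1ccc([C:5]#[N+:7][O-:1])cc1.C[C:4]1=[CH:2]C1>>C[C@@:4]12C[C@@H:2]1[C:5](c1ccc([N+](=O)[O-])cc1)=[N:7][O:1]2`. Start with what sits where. In `O=[N+]([O-])c1ccc([C:5]#[N+:7][O-:1])cc1` the carbon C5 hangs directly on the benzene ring, and a nitro group stands at the opposite end of that ring; C5 is joined to N7, which carries the formal positive charge, and N7 to O1, which carries the negative one. In `C[C:4]1=[CH:2]C1` the double bond C2-C4 lies inside a three-membered ring; C4 bears the methyl group, C2 only a hydrogen. C5-C2 forms and O1-C4 forms. C2-C4 drops to a single bond, and C5-N7 drops from a triple to a double bond. The product `C[C@@]12C[C@@H]1C(c1ccc([N+](=O)[O-])cc1)=NO2` keeps the three-membered ring, now joined along one edge to a new five-membered ring.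

The forecaster reasoned that a double bond inside a three-membered ring carries a penalty that would be relieved once both carbons become tetrahedral. It reasoned that this should make the alkene more reactive than an ordinary one and should push the reaction energy downhill. The forecaster thought the nitro group would pull electron density out of the dipole, which should trim the barrier further. The methyl group on C4 was expected to cost little at the oxygen end. The forecaster argued that two new sigma bonds would replace pi bonding, so it expected a low barrier and a very exothermic step.

Convention before anything else: energies are given in electronic energy at ωB97M-V/def2-TZVP//B3LYP-D3(BJ)/def2-SVP in the gas phase, unless something else is named, and a barrier is counted from the separated molecules. For the saddle point the calculation finds a 9.2 kcal/mol barrier in electronic energy above the separated molecules at ωB97M-V/def2-TZVP//B3LYP-D3(BJ)/def2-SVP in the gas phase. On this climb, the blind forecast of 7.0 kcal/mol for the barrier in electronic energy above the separated molecules at ωB97M-V/def2-TZVP//B3LYP-D3(BJ)/def2-SVP in the gas phase came out 2.2 kcal/mol too low. The blind forecast of -62.0 kcal/mol for the reaction energy in electronic energy between the separate, relaxed molecules of the two sides at ωB97M-V/def2-TZVP//B3LYP-D3(BJ)/def2-SVP in the gas phase came out 14.9 kcal/mol too high.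

Now the same saddle point in other kinds of energy. Zero-point energy is the vibrational energy a molecule keeps even in its lowest vibrational state. Adding it: going from electronic energy to electronic energy with zero-point energy at B3LYP-D3(BJ)/def2-SVP in the gas phase moves the barrier, counted from the separated molecules, by 0.6 kcal/mol, which counts as about the same. The enthalpy comes out as a 9.5 kcal/mol barrier in enthalpy above the separated molecules at ωB97M-V/def2-TZVP//B3LYP-D3(BJ)/def2-SVP in the gas phase. The free energy is a different matter: going from electronic energy to free energy (harmonic, 1 atm) at B3LYP-D3(BJ)/def2-SVP in the gas phase raises the barrier, counted from the separated molecules, by 12.5 kcal/mol. With the low modes treated separately, the number to quote is a 22.4 kcal/mol barrier in free energy (low modes after Grimme, 1 atm) above the separated molecules at ωB97M-V/def2-TZVP//B3LYP-D3(BJ)/def2-SVP in the gas phase. Changing the standard state as well leaves a 20.5 kcal/mol barrier in free energy (low modes after Grimme, 1 M) above the separated molecules at ωB97M-V/def2-TZVP//B3LYP-D3(BJ)/def2-SVP in the gas phase.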